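Start with the ring of atoms in which the bonds change. Follow it round in the reactant `c1ccc(C[C:8]([CH2:2][O:6][CH:1]=[CH2:9])=[CH2:3])cc1`: C9, C1, O6, C2, C8, C3. That is a chain of six atoms, open between its two methylene ends, C9 and C3. What has to happen to reach `c1ccc(C[C:8](=[CH2:2])[CH2:3][CH2:9][CH:1]=[O:6])cc1`? C9-C3 forms and O6-C2 breaks. The other four bonds of the chain change their order. C1-O6 rises to a double bond, and you get the aldehyde group. C2-C8 rises to a double bond. C9-C1 drops to a single bond, and C8-C3 drops to a single bond. The benzyl group on C8 is bonded to the same atom on both sides of the arrow and takes no part.

What does the saddle point look like? There the reacting atoms form a ring of six atoms, and its shape is a boat. This saddle point, and the minima on both sides of it, were optimised at B3LYP-D3(BJ)/def2-SVP in the gas phase. Every other level you are about to meet is a single point on those geometries.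

Now the questions you want to keep open. How high is the barrier? And how far does the number differ when another level is put on the same structures? One convention before any energy: barriers are counted from the reactant at its lowest located minimum; unless something else is named they are given in electronic energy, in the gas phase, at B3LYP-D3(BJ)/def2-SVP.

The geometry's own level yields a 32.6 kcal/mol barrier in electronic energy above the reactant at its lowest located minimum at B3LYP-D3(BJ)/def2-SVP in the gas phase. Take the other levels by name, one after another. Next you have a 33.7 kcal/mol barrier in electronic energy above the reactant at its lowest located minimum at PBE0-D3(BJ)/def2-TZVP//B3LYP-D3(BJ)/def2-SVP in the gas phase. Then comes a 39.4 kcal/mol barrier in electronic energy above the reactant at its lowest located minimum at ωB97X-D/def2-SVP//B3LYP-D3(BJ)/def2-SVP in the gas phase. The fourth entry is a 37.6 kcal/mol barrier in electronic energy above the reactant at its lowest located minimum at ωB97X-D/def2-TZVP//B3LYP-D3(BJ)/def2-SVP in the gas phase.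

What about the energy of the whole step? At the geometry's own level the calculation finds a -16.5 kcal/mol reaction energy in electronic energy between the separate, relaxed molecules of the two sides at B3LYP-D3(BJ)/def2-SVP in the gas phase. In the same order of levels you get a -17.5 kcal/mol reaction energy in electronic energy between the separate, relaxed molecules of the two sides at PBE0-D3(BJ)/def2-TZVP//B3LYP-D3(BJ)/def2-SVP in the gas phase. After it stands a -18.5 kcal/mol reaction energy in electronic energy between the separate, relaxed molecules of the two sides at ωB97X-D/def2-SVP//B3LYP-D3(BJ)/def2-SVP in the gas phase. The series closes with a -18.3 kcal/mol reaction energy in electronic energy between the separate, relaxed molecules of the two sides at ωB97X-D/def2-TZVP//B3LYP-D3(BJ)/def2-SVP in the gas phase.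

Now go back to the barrier and take the shifts, in the same order. Set against B3LYP-D3(BJ)/def2-SVP, PBE0-D3(BJ)/def2-TZVP//B3LYP-D3(BJ)/def2-SVP raises the barrier, counted from the reactant at its lowest located minimum, by 1.1 kcal/mol, both in electronic energy in the gas phase. Set against B3LYP-D3(BJ)/def2-SVP, ωB97X-D/def2-SVP//B3LYP-D3(BJ)/def2-SVP raises the barrier, counted from the reactant at its lowest located minimum, by 6.8 kcal/mol, both in electronic energy in the gas phase. Set against B3LYP-D3(BJ)/def2-SVP, ωB97X-D/def2-TZVP//B3LYP-D3(BJ)/def2-SVP raises the barrier, counted from the reactant at its lowest located minimum, by 5.0 kcal/mol, both in electronic energy in the gas phase.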